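`c1ccc(O/[CH:3]=[CH:5]\[CH2:8][O:1][C:7]#[N:9])cc1>>c1ccc(O[C@@H:3]([N:9]=[C:7]=[O:1])[CH:5]=[CH2:8])cc1`

`C1CCC(/[CH:3]=[CH:5]\[CH2:8][O:1][C:7]#[N:9])C1>>C1CCC([C@@H:3]([N:9]=[C:7]=[O:1])[CH:5]=[CH2:8])C1`

Each of the two reactions drawn here, read from left to right, is a [3,3]-sigmatropic rearrangement of an allylic cyanate or thiocyanate to an isocyanate or isothiocyanate.

Both reactions share one reacting framework: a chain of three carbon atoms, C3, C5 and C8, with its double bond between C3 and C5, and a cyanate group joined to the methylene carbon C8 through O1. In that group O1 is bonded to C7, and C7 is triply bonded to N9. In both reactions the new bond N9-C3 forms and the bond O1-C8 breaks. C5-C3 drops to a single bond, and C8-C5 rises to a double bond. C7-O1 rises to a double bond, and N9-C7 drops to a double bond. At the transition state the reacting atoms form a ring of six atoms. The one group that is changed stands directly on C3, the atom that receives the new bond from N9. In the phenoxy member C3 carries a phenoxy group, attached through its oxygen atom; in the cyclopentyl member C3 carries a cyclopentyl ring, attached through one of its ring carbons. Each product is an isocyanate: C3 now bears N9 and the phenoxy or cyclopentyl group, and C5 and C8 form a terminal alkene.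

Either member's barrier starts from the reactant at its lowest located minimum; the barriers are told in electronic energy, in the gas phase; each structure is the one optimised at B3LYP-D3(BJ)/def2-SVP, whatever the level of its energy; two barriers that lie 1.0 kcal/mol or less apart count as too close to call.

At B3LYP-D3(BJ)/def2-SVP the calculation gives 10.0 kcal/mol for the phenoxy member and 15.0 kcal/mol for the cyclopentyl member; the gap is 5.0 kcal/mol, and the lower barrier is the phenoxy member's.

The phenoxy member comes to a barrier of 7.8 kcal/mol at B3LYP-D3(BJ)/def2-TZVP, the cyclopentyl member to one of 12.7 kcal/mol: the two lie 4.9 kcal/mol apart, and the phenoxy member has the lower barrier.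

The phenoxy member's barrier moves by -2.2 kcal/mol from B3LYP-D3(BJ)/def2-SVP to B3LYP-D3(BJ)/def2-TZVP, the cyclopentyl member's by -2.3 kcal/mol; with its sign, as the cyclopentyl member's barrier less the phenoxy member's, the gap reads +5.0 kcal/mol and then +4.9 kcal/mol: a move of 0.1 kcal/mol.

Taking the counted pairs of the class together, 206 pairs of 148 reactions, the same change of level moves a barrier by 2.0 kcal/mol in the median and a pair's gap by 0.4 kcal/mol, sizes without sign; eight of ten gaps move by 0.7 kcal/mol or less; counted over the 141 pairs whose gap is called at B3LYP-D3(BJ)/def2-SVP: the same order at B3LYP-D3(BJ)/def2-TZVP in 134, the other order in none, too close to call in 7; this pair is one of those counted.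

Where a further pair of the class comes in, the gap at B3LYP-D3(BJ)/def2-TZVP is usually found within 0.7 kcal/mol of the gap at B3LYP-D3(BJ)/def2-SVP; the barriers themselves move at least twice as far: 2.0 kcal/mol in the median against 0.4 kcal/mol; how true either level is lies outside these numbers.

This pair's own move of the gap, 0.1 kcal/mol, lies within the 0.7 kcal/mol of eight in ten; the phenoxy member has the lower barrier at B3LYP-D3(BJ)/def2-SVP and at B3LYP-D3(BJ)/def2-TZVP alike: the order holds.

How often such an estimate holds was counted on some computed cases of the class; for further cases it may hold less often.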